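Right, the drawing comes before anything else: `C/[CH:4]=[CH:6]/[CH:7]=[CH2:2].O=[N+]([O-])/[CH:3]=[CH:5]/C(F)(F)F>>C[C@@H:4]1[CH:6]=[CH:7][CH2:2][C@H:3]([N+](=O)[O-])[C@H:5]1C(F)(F)F`. The diene `C/[CH:4]=[CH:6]/[CH:7]=[CH2:2]` carries a methyl group on C4, and its other end, C2, is a bare methylene. The dienophile `O=[N+]([O-])/[CH:3]=[CH:5]/C(F)(F)F` has the nitro group on C3 and a trifluoromethyl group on C5. Two bonds form: C2-C3 and C4-C5. C3-C5, C2-C7 and C4-C6 drop to single bonds. C7-C6 rises to a double bond. A six-membered ring closes.

Now the one change: `FC(F)(F)/[CH:4]=[CH:6]/[CH:7]=[CH2:2].O=[N+]([O-])/[CH:3]=[CH:5]/C(F)(F)F>>O=[N+]([O-])[C@H:3]1[CH2:2][CH:7]=[CH:6][C@@H:4](C(F)(F)F)[C@@H:5]1C(F)(F)F`. The methyl group on C4 gives way to a trifluoromethyl group, and nothing else differs. The group sits on an atom that gains a bond. That new bond runs to C5, the atom with the dienophile's own trifluoromethyl group.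

What should that swap do to the barrier? A blind forecaster reasoned that the electron-poor dienophile would make the diene's electron supply the deciding factor. The forecaster reasoned that a methyl group on C4 would push density into the diene and narrow the orbital gap to the dienophile. The forecaster reasoned that a trifluoromethyl group there would pull density out and widen that gap. It expected a repulsive contact between the two trifluoromethyl groups as well. The forecaster concluded that the methyl member would have the lower barrier by a clear margin.

Here the level is ωB97M-V/def2-TZVP//B3LYP-D3(BJ)/def2-SVP in the gas phase, energies are told in electronic energy and a barrier is measured from the separated molecules, save where something else is named. The blind forecast that the methyl member would have the lower barrier holds: the barrier in electronic energy above the separated molecules at ωB97M-V/def2-TZVP//B3LYP-D3(BJ)/def2-SVP in the gas phase for the methyl member, 12.8 kcal/mol, is lower than that for the trifluoromethyl member, 15.9 kcal/mol. As for the size of the gap, the blind forecast of 5.0 kcal/mol for the gap by which the methyl member would lie below the other, both barriers taken in electronic energy above the separated molecules at ωB97M-V/def2-TZVP//B3LYP-D3(BJ)/def2-SVP in the gas phase, came out 1.9 kcal/mol too large, which counts as a hit. In the calculation, the barrier in electronic energy above the separated molecules at ωB97M-V/def2-TZVP//B3LYP-D3(BJ)/def2-SVP in the gas phase of the trifluoromethyl member lies 3.1 kcal/mol above that of the methyl member.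

I go to the transition states next. The bond orders are of Wiberg's kind, in the IAO basis and the charges are IAO charges, at B3LYP-D3(BJ)/def2-SVP. The group stands on C4. The bond to ask about now is C4-C5. The optimised structures have C4-C5 at 2.32 Å at the transition state of the methyl member and C4-C5 at 2.29 Å at the transition state of the trifluoromethyl member.

Then the other bond, C2-C3. C4-C5 at the transition state of the methyl member, 2.32 Å, is longer than C2-C3, 2.24 Å, and C4-C5 at the transition state of the trifluoromethyl member, 2.29 Å, is longer than C2-C3, 2.24 Å.

How evenly do the two bonds change? At the transition state of the methyl member, C4-C5 and C2-C3 are about equally far along, and C4-C5 and C2-C3 are about equally far along at the transition state of the trifluoromethyl member. How far along the path does the saddle point stand? The transition state is early in both members.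

What about the end of the diene that carries no group, and its partner atom? The two members are about the same in the C2-C3 distance, the charge on C2 and the charge on C3, all at the transition state.

I turn to the atom that carries the change. The charge on C4 at the transition state of the trifluoromethyl member, -0.18 e, is more negative than that at the transition state of the methyl member, -0.08 e. At its bonding partner C5, the methyl member has -0.21 e on C5 at the transition state of the methyl member and the trifluoromethyl member has -0.19 e on C5 at the transition state of the trifluoromethyl member.

Where does the step end? It ends in the rings `C[C@@H]1C=CC[C@H]([N+](=O)[O-])[C@H]1C(F)(F)F` and `O=[N+]([O-])[C@H]1CC=C[C@@H](C(F)(F)F)[C@@H]1C(F)(F)F`. The reaction energy in electronic energy between the separate, relaxed molecules of the two sides at ωB97M-V/def2-TZVP//B3LYP-D3(BJ)/def2-SVP in the gas phase for the methyl member, -52.4 kcal/mol, and that for the trifluoromethyl member, -52.3 kcal/mol, are about the same.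

I close with one more pair of barriers: the barrier in electronic energy above the separated molecules at B3LYP-D3(BJ)/def2-SVP in the gas phase for the methyl member, 4.8 kcal/mol, is lower than that for the trifluoromethyl member, 7.4 kcal/mol.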